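Begin with the ring of atoms in which the bonds change: at the saddle point the reacting atoms make a ring of six, and you can pick them out of the reaction as drawn, `C=[C:4](/[CH:7]=[CH:8]\O)[CH:9](N)[NH2:2]>>[H]/[N:2]=[CH:9]\N.C=[C:4]=[CH:7][CH2:8]O`. A carbon-hydrogen bond forms, a carbon-carbon bond breaks, a hydrogen-nitrogen bond breaks, a carbon-carbon single bond becomes a double bond, a carbon-nitrogen single bond becomes a double bond and a carbon-carbon double bond becomes a single bond: this pattern the step shares with the other members of its class, steps that start from one molecule, all from two public data sets, all recomputed at one level. In the steps of one class the same bonds change and the same ones share an atom; the members have at most 10 non-hydrogen atoms. What do you start from? One open-chain molecule. C9 bears a hydrogen and two amino groups; N2 is the nitrogen of one of them, and H2 is one of its two hydrogens. C9 is joined to C4, and C4 carries a terminal methylene group by a double bond. C4 is also singly bonded to C7, and C7 is double-bonded to C8, which bears a hydroxyl group and one hydrogen. Which bonds change? N2-H2 breaks and C8-H2 forms: H2 passes from nitrogen to carbon. C9-C4 breaks, which leaves two molecules. C9-N2 rises to a double bond, C4-C7 rises to a double bond, and C8-C7 drops to a single bond. What is new on the right? One product is formamidine, `[H]/[N:2]=[CH:9]\N`: its C9 bears a hydrogen and the other amino group beside the new double bond to N2, and N2 now bears one hydrogen. The other product is the allene `C=[C:4]=[CH:7][CH2:8]O`: C4 now has double bonds to both its carbon neighbours, and C8 bears two hydrogens beside its hydroxyl group. Both barriers count from the minimum at the reactant end of the path, at B3LYP-D3(BJ)/def2-SVP, with geometries and harmonic frequencies of that level, as an ideal gas at 298.15 K and 1 atm; in this class one molecule passes through the saddle point. The Gibbs free energy of activation is the electronic barrier plus the changes in zero-point energy and thermal enthalpy, plus the entropy term, which is minus the temperature times the change in entropy. This step's barrier: 54.1 kcal/mol in electronic energy, 48.8 kcal/mol in free energy; the correction is -5.3 kcal/mol. Counted over 44 of the class's steps, the correction has a median of -4.2 kcal/mol; the middle four fifths reach from -5.0 kcal/mol to -2.7 kcal/mol; the step told here lies under that range. The rule to carry over: electronic barrier less 4.2 kcal/mol gives the barrier in free energy, within 1.5 kcal/mol for at least four in five counted steps. Applied here the rule yields 49.9 kcal/mol, the calculation 48.8 kcal/mol; that leaves 1.1 kcal/mol, which is inside the margin; the margin is the greater distance from the median to an end of the range, so a step past the end nearer the median may still fall inside it. On the same geometries the more reliable ωB97M-V/def2-TZVP gives this step an electronic barrier of 62.9 kcal/mol.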